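How high is the barrier for this step? Begin with the drawing, and the energy comes after the shapes.

`[Rh+2:3]<-1<-2<-3<-4(<-[c-]5(C)[c]1(C)[c]4([c]3(C)[c]52C)C)([O:7]C(=[O:6])C)<-[n:5]1c(-c2nn(c([cH:4]2)-c2nocc2)Cc2ccccc2F)nccc1[OH:1]>>[Rh+2:3]<-1<-2<-3<-4<-5(<-[O:7]=C([OH:6])C)(<-[c-]6([c]1(C)[c]2(C)[c]3(C)[c]46C)C)[c:4]1c(nn(c1-c1nocc1)Cc1ccccc1F)-c1[n:5]5c([OH:1])ccn1`

What happens here is a metalation of an aromatic carbon by rhodium, with the proton passed to a bound carboxylate. The figures in this walk share a single origin. Behind coordinates and energies stands OrbMol v2 (a neural network potential). Now read the left side of the step. At the start Rh3 bears pentamethylcyclopentadienyl and acetate. N5 of a pyrimidine ring takes the third place on the metal, and the ring carbon beside N5 on one side carries a hydroxy oxygen with H1. The ring carbon on the other side of N5, which sits between both ring nitrogens, bears a pyrazole ring, and C4 of that pyrazole carries H4. Further round the pyrazole sit an isoxazole ring and, on a ring nitrogen, a fluorobenzyl group. O7 is the carboxylate oxygen on the metal, and O6 is its partner in the same carboxylate.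

Which atoms move? In the drawing Rh3-C4 and H4-O6 form while C4-H4 breaks. The new metal-carbon bond closes a ring through Rh3, N5 and C4, and the carboxylate leaves as an acetic acid held on Rh3 through O7.

How far does C4 have to travel to reach the metal? At the start C4 is within reach of Rh3, a contact that is not drawn. Rh3-C4 goes from 2.60 Å before the step to 2.20 Å at the transition state and to 2.05 Å after the step. And how far along is the proton at the top? C4-H4 is 1.08 Å before the step and 1.38 Å in the transition structure, and at the saddle point H4-O6 is 1.27 Å, after the step 0.99 Å. How straight is its path between the two atoms? The angle C4-H4-O6 measures 172° at the saddle. Does the grip of the pyrimidine ring give way meanwhile? Before the step Rh3-N5 is 2.13 Å, at the saddle point 2.12 Å, after the step 2.13 Å. At the saddle point the angle N5-Rh3-C4 is 77°, after the step 77°. What about the oxygen on the metal? Rh3-O7 comes to 2.13 Å in the transition structure, against 2.09 Å before the step and 2.19 Å after the step. The angle O7-Rh3-C4 measures 100° in the transition state. And what becomes of H1? H1···O7 goes from 1.7 Å through 1.9 Å at the saddle to 2.4 Å.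

Now the energy. OrbMol v2 approximates ωB97M-V/def2-TZVPD, and a small network trained at that level on similar steps corrected the electronic energies. Electronic energies hold no zero-point energy, and a hydrogen moves in this step. The zero is the first minimum, in gas-phase electronic energy. The step passes through a saddle point 13.0 kcal/mol above the start. The path started from a single initial conformer. The barrier is counted from the form with one free carboxylate arm, not from the chelate. Counted from the start, the final form is 5.1 kcal/mol higher. The final form faces a barrier that comes to 7.9 kcal/mol for the way back. The system is a singly charged cation, taken without a counterion. The earlier and later steps of the cycle were not calculated.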